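Start with the groups on the reacting atoms, all readable from the drawing: `COC[N+:5]([B-:2](Cl)(Cl)[CH2:8][CH:6]=[CH2:9])=[CH2:7]>>COC[N:5]([B:2](Cl)Cl)[CH2:7][CH2:9][CH:6]=[CH2:8]`. The step drawn here, read from left to right, is a transfer of the allyl group from boron to the imine carbon within the adduct of an allylborane with an imine, over a ring of six, giving an aminoborane. On the left, B2 bears two chlorines, N5 and the allyl group, held through its methylene carbon C8, and B2 carries the formal negative charge. N5 carries the formal positive charge; besides B2 it bears a methoxymethyl group and is double-bonded to C7, a methylene end with two hydrogens. In the allyl group, C8 is joined by a single bond to C6, which bears one hydrogen, and C6 is double-bonded to the methylene end C9. The new bond C9-C7 forms between two methylene ends, and C8-B2 breaks. C6-C8 rises to a double bond, C9-C6 drops to a single bond, and N5-C7 drops to a single bond. On the right, the product is neutral: B2 has three neighbours, the two chlorines and N5, and N5 has three, B2, the methoxymethyl carbon and C7. C7 and C9 are the two methylene carbons of a butenyl chain on nitrogen, ending in the double bond between C6 and C8. Every barrier here is an electronic energy at B3LYP-D3(BJ)/def2-SVP; no structure was relaxed in a solvent model: each such model acts on the gas-phase geometries as they are; every barrier is taken from the reactant at its lowest located minimum. This step has a barrier of 5.2 kcal/mol in the gas phase and one of 6.5 kcal/mol in a conductor-like polarizable continuum model of acetonitrile: a change of +1.3 kcal/mol. In the class as counted, 81 steps, the same change of medium shifts the barrier by +2.1 kcal/mol in the median, and by +0.9 kcal/mol to +3.2 kcal/mol in eight of ten; this step belongs to those counted and lies within that span. With a further step of the class in view, the barrier in the conductor-like model of acetonitrile is estimated as the one in the gas phase plus 2.1 kcal/mol, plus or minus 1.2 kcal/mol, the span's greatest distance from the median; the margin speaks of the shift alone and leaves open whether the continuum model is right; with 1.2 kcal/mol of margin on 2.1 kcal/mol, eight cases of ten share the sign of the shift, while its size runs from +0.9 kcal/mol to +3.2 kcal/mol. On the present step 5.2 kcal/mol plus 2.1 kcal/mol comes out at 7.3 kcal/mol; computed in the conductor-like model of acetonitrile, the barrier is 6.5 kcal/mol, so that 0.8 kcal/mol lies between the two, inside the margin; without the 2.1 kcal/mol of the rule the gap is 1.3 kcal/mol.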